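`COc1ccccc1[C@H:1]1[O:8][C:9](=O)[C:5]1(C)C>>COc1ccccc1[CH:1]=[C:5](C)C.O=[C:9]=[O:8]`

`C[C:5]1(C)[C:9](=O)[O:8][C@@H:1]1c1ccncc1>>C[C:5](C)=[CH:1]c1ccncc1.O=[C:9]=[O:8]`

As drawn, from left to right, either reaction is a loss of carbon dioxide from a beta-lactone ([2+2] cycloreversion to an alkene).

Same in both: the core is a beta-lactone, a four-membered ring with one oxygen in it and a carbonyl carbon in it. Going round that ring: C1, O8, C9, C5, then back to C1. C9 is the carbonyl carbon, holding its exocyclic oxygen and the ring oxygen O8. C5 carries two methyl groups; C1 carries one hydrogen and the aryl group.

Two ring bonds break, C5-C9 and C1-O8, and they lie on opposite sides of the ring. No pair of atoms that was apart gets joined. C5-C1 rises to a double bond, and O8-C9 rises to a double bond. The products are carbon dioxide, made of C9 and its two oxygens, and an alkene with two methyl groups on C5 and the hydrogen and the aryl group on C1.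

The one thing changed is that aryl group. It sits directly on C1, an atom that loses its bond to O8. In the 2-methoxyphenyl member it is a benzene ring bound to C1 through one ring carbon, with a methoxy group on the neighbouring ring carbon. In the 4-pyridyl member it is a pyridine ring bound to C1 through the carbon opposite the ring nitrogen.

Every barrier below is computed at B3LYP-D3(BJ)/def2-SVP in the gas phase; no lower barrier is named where the two lie within 1.0 kcal/mol; both kinds of energy rest on the geometries computed at B3LYP-D3(BJ)/def2-SVP, and the harmonic frequencies are computed there too; both members' barriers are counted from the reactant at its lowest located minimum; a zero-point-corrected energy holds the electronic energy and the zero-point energy of the harmonic vibrations.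

The barriers in electronic energy are 37.2 kcal/mol for the 2-methoxyphenyl member and 39.3 kcal/mol for the 4-pyridyl member: the 2-methoxyphenyl member has the lower barrier, by 2.1 kcal/mol.

In the zero-point-corrected energy, the 2-methoxyphenyl member has a barrier of 34.8 kcal/mol and the 4-pyridyl member one of 36.7 kcal/mol; the 2-methoxyphenyl member's is the lower by 1.9 kcal/mol.

The barriers move by -2.4 kcal/mol for the 2-methoxyphenyl member and by -2.6 kcal/mol for the 4-pyridyl member between electronic energy and the zero-point-corrected energy; the 4-pyridyl member's barrier less the 2-methoxyphenyl member's makes a gap of +2.1 kcal/mol before the change and of +1.9 kcal/mol after, a move of 0.2 kcal/mol.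

For the 196 pairs counted in this class, which 106 reactions make up, a single barrier moves by a median of 2.5 kcal/mol, the gap of a pair by a median of 0.2 kcal/mol, signs left aside; eight of ten gaps stay within 0.3 kcal/mol; counted over the 151 pairs whose gap is called in electronic energy: the same order in the zero-point-corrected energy in 145, the other order in none, too close to call in 6; the count takes in this pair too.

Should a further pair of this class come up, carry the gap over from electronic energy to the zero-point-corrected energy unchanged and allow 0.3 kcal/mol, which covers eight cases of ten; a barrier by itself moves by 2.5 kcal/mol in the median, at least twice as far as a gap (0.2 kcal/mol); how true the harmonic treatment is lies outside these numbers.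

This pair's own move of the gap, 0.2 kcal/mol, lies within the 0.3 kcal/mol that covers eight cases of ten; the order of the two holds, with the 2-methoxyphenyl member the lower in electronic energy as in the zero-point-corrected energy.

How often such an estimate holds was counted on some computed cases of the class; for further cases it may hold less often.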